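`Br[C:5]([CH:3]=[CH2:9])=[CH2:6].O=C1C=C(Cl)C(=O)[CH:1]=[CH:7]1>>O=C1C=C(Cl)C(=O)[C@@H:1]2[CH2:6][C:5](Br)=[CH:3][CH2:9][C@H:7]12`

`F[C:5]([CH:3]=[CH2:9])=[CH2:6].O=C1C=C(Cl)C(=O)[CH:1]=[CH:7]1>>O=C1C=C(Cl)C(=O)[C@H:1]2[CH2:6][C:5](F)=[CH:3][CH2:9][C@@H:7]12`

As drawn, from left to right, either reaction is a Diels-Alder reaction.

Handedness aside, one atom on C5 is all that separates the two drawings: the bromo member has bromine there, the fluoro member has fluorine. The products are drawn with mirror-image configurations at C1 and C7, but the hand is arbitrary, as each reaction gives both enantiomers. Everything else is shared. The diene is a butadiene whose four carbons run C6, C5, C3, C9, with the halogen on the inner carbon C5. The dienophile is chlorobenzoquinone, a six-membered ring with two carbonyl groups. It reacts at the ring double bond C7-C1, and its chlorine stands on the other ring double bond. Two bonds form, C9-C7 and C6-C1, and no sigma bond breaks. C9-C3, C5-C6 and C7-C1 each drop to a single bond, and C3-C5 rises to a double bond. The changed group stands on C5, which takes part in neither new bond; C5 is directly bonded to C6, an end of the diene. Each product has a new six-membered ring, made of C1, C6, C5, C3, C9 and C7, fused to the quinone ring at C7-C1. Bromine or fluorine stays on C5, now a ring alkene carbon, and the chlorine and both carbonyl groups stay where they were.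

No lower barrier is named where the two lie within 1.0 kcal/mol; electronic energy and the gas phase hold for every barrier here; the two barriers have one kind of zero: the separated molecules; the energies at both levels rest on the geometries optimised at B3LYP-D3(BJ)/def2-SVP.

At M06-2X/def2-TZVP one finds a barrier of 12.6 kcal/mol for the bromo member and of 14.1 kcal/mol for the fluoro member: the two lie 1.5 kcal/mol apart, and the bromo member has the lower barrier.

For the bromo member the barrier at ωB97M-V/def2-TZVP is 13.1 kcal/mol, for the fluoro member it is 14.6 kcal/mol: the bromo member has the lower one, by 1.5 kcal/mol.

Going from M06-2X/def2-TZVP to ωB97M-V/def2-TZVP, the barrier of the bromo member moves by +0.5 kcal/mol, that of the fluoro member by +0.5 kcal/mol; the gap, the fluoro member's barrier less the bromo member's, stays at +1.5 kcal/mol: no move, to the tenth.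

With 3,577 pairs of 3,821 reactions of this class counted, a gap moves by 0.2 kcal/mol in the median where a barrier moves by 0.8 kcal/mol (sizes alone), and by 0.3 kcal/mol or less in eight pairs of ten; the order that is called at M06-2X/def2-TZVP, in 1,957 pairs, stands at ωB97M-V/def2-TZVP in 1,832, is turned round in none and is too close to call in 125; this pair is among those counted.

With a further pair of the class in view, take the gap at M06-2X/def2-TZVP as the estimate of the gap at ωB97M-V/def2-TZVP, usually to within 0.3 kcal/mol; against a gap's 0.2 kcal/mol, a barrier's own median move is 0.8 kcal/mol: twice as much or more; the 0.3 kcal/mol comes from the spread of the gaps' moves and holds nothing of the error of either level.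

Worked on this pair: a move of 0.0 kcal/mol, within the 0.3 kcal/mol that eight of ten keep; and the order stands: the lower barrier is the bromo member's at M06-2X/def2-TZVP and at ωB97M-V/def2-TZVP.

How often such an estimate holds was counted on some computed cases of the class; for further cases it may hold less often.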